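The first look goes to the drawing: `C/[C:6](=[N:4]\N)[CH2:8][CH2:7]O>>C[C:6]([N:4](N)[CH2:7]O)=[CH2:8]`. The forecaster thought of an alkyl group shifting across a double bond. I go through the same drawing atom by atom. C6 carries a methyl group. C6 starts with a double bond to N4 and a single bond to C8. N4 carries an amino group. C7 carries a hydroxyl group and starts on C8. In the product, C7 sits on N4. C7-N4 forms. C7-C8 breaks. C8-C6 rises to a double bond. C6-N4 drops to a single bond.

The forecaster pictured C7, C8, C6 and N4 as one four-center arrangement. It reasoned that C7 would bridge the two termini while the double bond slid over. The forecaster argued that a suprafacial shift of a saturated carbon would be strongly disfavored because the orbital phases would not match. It reasoned that the hydroxyl group would donate density into C7 as that carbon became partly cationic. It thought that the amino group would make N4 a good nucleophile reaching for C7. The forecaster judged that the methyl group on C6 would mildly stabilize the new double bond. It concluded that these groups would trim the barrier only a little. The forecaster expected C7-C8 to be stretched and C7-N4 to be somewhat shorter because a new bond to nitrogen should be intrinsically shorter. It concluded that the transition state would be central.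

I turn to the calculation now. I take one item at a time. The saddle point comes first. It carries a single imaginary frequency of 513i cm-1. Next I want the motion in that mode. C7-C8 makes up 70% of the stretching of the two forming and breaking bonds in the imaginary mode. C7-N4 makes up 30% of the stretching of the two forming and breaking bonds in the imaginary mode.

Now the bond that breaks. It starts from C7-C8 at 1.53 Å at the reactant end of the path. The optimised saddle point has C7-C8 at 2.54 Å at the transition state. The forecast of 2.10 Å for C7-C8 came out 0.44 Å too short.

Then the bond that forms. Its end point is C7-N4 at 1.44 Å at the product end of the path. The same saddle point has C7-N4 at 2.27 Å at the transition state. The forecast of 2.00 Å for C7-N4 came out 0.27 Å too short.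

The geometry is settled, so I go to the height. Unless something else is named, an energy here is an electronic energy at M06-2X/def2-TZVP on geometries from B3LYP-D3(BJ)/def2-SVP in the gas phase, and a barrier is counted from the minimum at the reactant end of the path. With the saddle point and the minima on both sides kept as optimised at B3LYP-D3(BJ)/def2-SVP, the barrier in electronic energy above the minimum at the reactant end of the path in the gas phase comes to 87.0 kcal/mol at B3LYP-D3(BJ)/def2-SVP, 93.9 kcal/mol at ωB97M-V/def2-TZVP and 94.2 kcal/mol at M06-2X/def2-TZVP. The blind forecast of 58.0 kcal/mol for the barrier in electronic energy above the minimum at the reactant end of the path at M06-2X/def2-TZVP//B3LYP-D3(BJ)/def2-SVP in the gas phase came out 36.2 kcal/mol too low. I note the two ends of the path as well, and the step carries a reaction energy of 12.4 kcal/mol in electronic energy between the minima at the two ends of the path at M06-2X/def2-TZVP//B3LYP-D3(BJ)/def2-SVP in the gas phase.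

One question is left. Where does the saddle point stand between the two ends? The charges are IAO charges and the bond orders are of Wiberg's kind, in the IAO basis, at B3LYP-D3(BJ)/def2-SVP. The saddle point has a bond order of 0.34 for C7-N4 at the transition state and a bond order of 0.34 for C7-C8. The two bonds of the central pair come to a bond order of 1.42 for C8-C6 and a bond order of 1.46 for C6-N4. I put the first two on a scale of progress. C7-N4 has covered 33% of the way to its product bond order. C7-C8 has covered 66% of the way to its product bond order. As for the sequence, along the path C7-C8 changes before C7-N4. The path has a single stage. On average the two forming and breaking bonds stand at 50% of their change in bond order at the transition state. The blind forecast that the transition state would be central holds: the transition state is central.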